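`O=[c:6]1[o:8][c:2](-c2c(F)c(F)c(F)c(F)c2F)[n:3][s:5]1`

A pentafluorophenyl group sits on C2 and a carbonyl oxygen sits on C6, the two carbon atoms on either side of O8, in the reaction `O=[c:6]1[o:8][c:2](-c2c(F)c(F)c(F)c(F)c2F)[n:3][s:5]1>>O=[C:6]=[O:8].Fc1c(F)c(F)c([C:2]#[N+:3][S-:5])c(F)c1F`. The step drawn here, read from left to right, is a loss of carbon dioxide from a 1,3,4-oxathiazol-2-one to a nitrile sulfide. The reactant is a five-membered ring of C6, O8, C2, N3 and S5, closed by the bond from S5 to C6. O8 joins the two ring carbon atoms, and N3 joins C2 to S5. C2 bears the aryl group as its one substituent outside the ring. That group has a fluorine on each of its five free positions, so both aryl carbon atoms next to the point of attachment carry fluorine. C6 bears the carbonyl oxygen as its one substituent outside the ring, and its two ring neighbours are the heteroatoms O8 and S5. N3, O8 and S5 carry no substituent. The reactant has no hydrogen atom and, as drawn, no formal charge.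

Two ring bonds break in the reaction: C2-O8 and S5-C6. No new bond forms between atoms that were unbonded in the reactant. The ring therefore comes apart into two molecules, and none of the bonds of the aryl group stands among those that change. C6, O8 and the carbonyl oxygen make up carbon dioxide, `O=[C:6]=[O:8]`, in which C6-O8 rises to a double bond and C6 bears two double bonds to oxygen. The other product is `Fc1c(F)c(F)c([C:2]#[N+:3][S-:5])c(F)c1F`. In it, C2 bears the aryl group and C2-N3 is drawn as a triple bond, N3 carries a formal positive charge, and S5, bonded to N3 alone, carries a formal negative charge.

In this class one molecule passes through the saddle point; level, geometries and harmonic frequencies: B3LYP-D3(BJ)/def2-SVP; an ideal gas, 298.15 K, 1 atm; barriers count from the reactant at its lowest located minimum. A Gibbs free energy of activation adds to the electronic barrier the changes in zero-point energy, thermal enthalpy and, times minus the temperature, entropy. In electronic energy 33.2 kcal/mol, in free energy 30.1 kcal/mol: this reaction's correction comes to -3.1 kcal/mol. By itself the entropy term is -1.7 kcal/mol: on one molecule's way to the saddle point, translation and nearly all rotation stay as they were. 197 reactions of the class are counted: their median correction is -3.4 kcal/mol, and four of five run from -4.0 kcal/mol to -2.9 kcal/mol; here it lies inside that range. Among these reactions a correction of -3.4 kcal/mol brought the electronic barrier to the one in free energy, within a margin of 0.6 kcal/mol, in at least four cases in five. For this reaction the median correction gives 29.8 kcal/mol, the computed barrier 30.1 kcal/mol: a gap of 0.3 kcal/mol, inside the margin. With the geometries unchanged, a better level, ωB97M-V/def2-TZVP, gives this step an electronic barrier of 40.9 kcal/mol.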